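In `C[C@@H:7]1[C:9](=O)[O:3][CH2:6][CH:1]=[C:8]1C(F)(F)F>>C/[CH:7]=[C:8](/C(F)(F)F)[CH:1]=[CH2:6].O=[C:9]=[O:3]`, a methyl group sits on C7, a trifluoromethyl group on C8 and a carbonyl oxygen atom on C9. The step drawn here, read from left to right, is a retro-hetero-Diels-Alder loss of carbon dioxide from a 3,6-dihydro-2-pyranone to a diene. The left side holds one molecule, `C[C@@H:7]1[C:9](=O)[O:3][CH2:6][CH:1]=[C:8]1C(F)(F)F`, a six-membered ring with one oxygen atom in the ring and one carbon-carbon double bond. C7 also carries a hydrogen atom and is the one stereocentre drawn; it is bonded to C9 and to C8. C9 is bonded to the ring oxygen O3, and O3 to the methylene carbon C6. C6 is bonded to C1, which bears one hydrogen atom and is double-bonded to C8. The right side holds two molecules. One is the diene `[CH2:6]=[CH:1]/[C:8](=[CH:7]\C)C(F)(F)F`, an open chain of C7, C8, C1 and C6 with C6 as its methylene end; the methyl and trifluoromethyl groups are drawn on opposite sides of the double bond at C7. The other is carbon dioxide, `O=[C:9]=[O:3]`, built from C9, O3 and the carbonyl oxygen. C7-C9 breaks and C6-O3 breaks; no bond joins two atoms that were apart in the reactant. C7-C8 rises to a double bond, C1-C6 rises to a double bond, O3-C9 rises to a double bond, and C8-C1 drops to a single bond. Each reaction energy is taken between the separate, relaxed molecules of the two sides; the geometries come from B3LYP-D3(BJ)/def2-SVP and stay the same at both levels; electronic energies in the gas phase are used throughout. This step's reaction energy reads -3.3 kcal/mol at B3LYP/def2-SVP and 1.7 kcal/mol at B3LYP-D3(BJ)/def2-SVP; that is a shift of +5.0 kcal/mol; the two levels give the reaction energy opposite signs. Within the class, over 492 counted steps, the same change of level shifts the reaction energy by +4.3 kcal/mol in the median, by +3.6 kcal/mol to +5.9 kcal/mol in eight of ten; this step is among those counted and lies inside that span. With a further step of this class in hand, its reaction energy at B3LYP/def2-SVP plus 4.3 kcal/mol stands for the one at B3LYP-D3(BJ)/def2-SVP; 1.6 kcal/mol is the margin, as far as that span reaches from the median; what the margin covers is the shift's spread among the counted steps, not the error of either level. Applied to this step, the rule turns -3.3 kcal/mol into 1.0 kcal/mol (plus 4.3 kcal/mol); the value computed at B3LYP-D3(BJ)/def2-SVP is 1.7 kcal/mol, 0.7 kcal/mol away, inside the margin.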